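Let us begin with what the forecaster can see and what it cannot: it sees the structures, the bonds that change, the level and the medium, and it sees no number from any calculation. On the board goes just what it has: `Clc1ccccc1[N:3]=[N+:2]=[N-:4].COC(=O)C[C:1]#[CH:6]>>COC(=O)C[c:1]1[n:4][n:2][n:3](-c2ccccc2Cl)[cH:6]1`. The step drawn here, read from left to right, is a 1,3-dipolar cycloaddition of an azide to an alkyne. Partner A is `[N-:4]=[N+:2]=[N:3]c1ccccc1Cl`, which bears N2, N3 and N4, and partner B is `[CH:6]#[C:1]CC(=O)OC`, which bears C1 and C6.

Let us read the drawing slowly. On the left the azide is a chain of three nitrogens, and N3, at one end of the chain, carries a benzene ring with a chlorine on the neighbouring ring carbon. N2 is the middle nitrogen, drawn with a formal positive charge, and N4 is the free end, drawn with a formal negative charge. The other molecule is a terminal alkyne: C6 carries the hydrogen, and C1 carries a methylene, which in turn carries the methyl ester. On the right N3 is joined to C6 and N4 is joined to C1. Two bonds form, N3-C6 and N4-C1. The product is a five-membered ring of three nitrogens and two carbons, with the chlorinated benzene ring on one nitrogen and the ester-bearing methylene on one carbon. Every atom of both molecules ends up in the one product.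

What can one reason from that alone? The forecaster reasoned that neither partner would be strongly activated. It thought that the methylene would insulate the ester group from the alkyne, and it judged that the ortho chlorine and its ring would change the azide very little. It argued that a step of this kind without a catalyst would be slow and would need heating. It reasoned that bringing two molecules together would add an entropic penalty on top of the electronic barrier. For the geometry it expected both new bonds to form in the one step, though unevenly. It reasoned that N3-C6 should be the shorter and more developed of the two, and that N4-C1 should trail it. The forecaster concluded that the barrier and a moderately exergonic ring closure would make the transition state central.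

Now we turn to the calculation and stay with the geometry. At the hydrogen-bearing end of the alkyne the optimised structure has N3-C6 measuring 2.19 Å at the transition state. The forecast of 2.15 Å for N3-C6 proved 0.04 Å too short, which counts as a hit. At the carbon with the methylene the computed structure has N4-C1 measuring 2.16 Å. The forecast of 2.30 Å for N4-C1 proved 0.14 Å too long, which counts as a hit. N3-C6 at the transition state, 2.19 Å, and N4-C1, 2.16 Å, are about the same. For a yardstick, the finished ring has N3-C6 measuring 1.36 Å at the product end of the path and N4-C1 measuring 1.37 Å.

Lengths are one measure and bond orders are another. The charges are IAO charges and the bond orders are of Wiberg's kind, in the IAO basis, at B3LYP-D3(BJ)/def2-SVP. The new contacts carry N3-C6 with a bond order of 0.27 at the transition state and N4-C1 with a bond order of 0.30. Inside the partners we write down N2-N4 with a bond order of 2.12 and C6-C1 with a bond order of 2.53. Now for the progress of the new contacts: N3-C6 stands at 22% of its change in bond order, and N4-C1 stands at 23% of its change in bond order. The two forming bonds have made 22% of their change in bond order on average. The calculation assigns a synchronicity of 0.98 at the transition state, and N4-C1 and N3-C6 are about equally far along at the transition state. Between the partners, partner A has taken up 0.03 e of charge at the transition state, and partner B has given up 0.03 e of charge at the transition state. Along the reaction coordinate, the path has a single stage. What kind of transition state do we have on the board, then? The blind forecast that the transition state would be central does not hold: the transition state is early.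

We put the energy scale up now. What follows is free energy (harmonic, 1 atm) at ωB97M-V/def2-TZVP on geometries from B3LYP-D3(BJ)/def2-SVP in the gas phase, with each barrier counted from the separated molecules, wherever nothing else is named. The step as a whole carries a -57.7 kcal/mol reaction energy in free energy (harmonic, 1 atm) between the separate, relaxed molecules of the two sides at ωB97M-V/def2-TZVP//B3LYP-D3(BJ)/def2-SVP in the gas phase. What does each partner pay to reach the saddle geometry? The electronic distortion energy of partner B at B3LYP-D3(BJ)/def2-SVP in the gas phase, 8.0 kcal/mol, is smaller than that of partner A, 17.6 kcal/mol. The interaction between the two deformed partners comes into the account here. The 17.6 kcal/mol of electronic energy to distort partner A, the 8.0 kcal/mol of electronic energy to distort partner B and the electronic interaction energy of -12.5 kcal/mol between them add up to the barrier of 13.1 kcal/mol in electronic energy above the separated molecules at B3LYP-D3(BJ)/def2-SVP in the gas phase. The free-energy climb remains, and we write it in a column across the methods. On the geometries optimised at B3LYP-D3(BJ)/def2-SVP, the saddle point's and those of the minima on both sides, the barrier in free energy (harmonic, 1 atm) above the separated molecules in the gas phase comes to 25.8 kcal/mol at B3LYP-D3(BJ)/def2-SVP, 31.1 kcal/mol at M06-2X/6-311+G(d,p), 27.7 kcal/mol at PBE0-D3(BJ)/def2-TZVP, 30.6 kcal/mol at ωB97X-D/6-311+G(d,p) and 30.6 kcal/mol at ωB97M-V/def2-TZVP. The blind forecast of 27.0 kcal/mol for the barrier in free energy (harmonic, 1 atm) above the separated molecules at ωB97M-V/def2-TZVP//B3LYP-D3(BJ)/def2-SVP in the gas phase proved 3.6 kcal/mol too low.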